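Start with the groups on the reacting atoms in `C1C[N+:3]([O-:5])=[CH:8]C1.FC(F)[C:6]#[CH:1]>>FC(F)[C:6]1=[CH:1][O:5][N:3]2CCC[C@@H:8]21`. As drawn, from left to right, this step is a 1,3-dipolar cycloaddition of a nitrone to an alkyne. In the nitrone, C8 carries one hydrogen and a ring methylene group and is double-bonded to N3. N3 bears the formal positive charge, and O5, bonded to N3, bears the formal negative charge. N3 and C8 belong to a five-membered ring, closed by three methylene groups. The partner is a small terminal alkyne: C1 is the end carbon and carries one hydrogen, and C6 carries the difluoromethyl group. On the product side the two molecules have become one bicyclic molecule with no formal charges. C8-C6 is a new bond, and O5-C1 is a new bond. C8-N3 drops to a single bond. C6-C1, a triple bond in the alkyne, is a double bond in the product. The new five-membered ring runs through C6, C1, O5, N3 and C8, and it shares the N3-C8 bond with the old ring. C8 now has four different substituents and is drawn as a stereocentre of one configuration. The energies are electronic, in the gas phase; the two levels differ in how the energy is computed, not in the structures: the geometries are those of B3LYP-D3(BJ)/def2-SVP; by reaction energy is meant the difference between the separate, relaxed molecules of the two sides. This step's reaction energy reads -57.0 kcal/mol at B3LYP-D3(BJ)/def2-SVP and -48.7 kcal/mol at B3LYP-D3(BJ)/def2-TZVP; that is a shift of +8.3 kcal/mol. For this class (416 counted steps), the median shift is +7.6 kcal/mol, with eight of ten between +6.4 kcal/mol and +8.9 kcal/mol; this step, one of those counted, lies inside that span. As to a further step of the class, add 7.6 kcal/mol to its reaction energy at B3LYP-D3(BJ)/def2-SVP to estimate the one at B3LYP-D3(BJ)/def2-TZVP, with a margin of 1.3 kcal/mol, as far as that span reaches from the median; that margin is on the change of level alone. For this step the rule yields -57.0 kcal/mol plus 7.6 kcal/mol, that is -49.4 kcal/mol, where B3LYP-D3(BJ)/def2-TZVP gives -48.7 kcal/mol, a gap of 0.7 kcal/mol, inside the margin.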